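Which groups sit on or next to the reacting atoms in `C[n:5]1[n:4][c:6](-c2ccco2)[o:1][c:8]1=O>>C[N-:5][N+:4]#[C:6]c1ccco1.O=[C:8]=[O:1]`? N5 carries a methyl group. C6 carries a furan ring, joined through the furan carbon that stands next to the furan oxygen. C8 carries a carbonyl oxygen, which has no label. N4 and O1 carry no group: each is bonded to its two ring neighbours alone.

How are these atoms linked in the reactant? The molecule `C[n:5]1[n:4][c:6](-c2ccco2)[o:1][c:8]1=O` has a five-membered ring, and going round it one meets N5, N4, C6, O1 and C8, with C8 joined back to N5. The two nitrogen atoms are neighbours. O1 stands between C6 and C8, and C8 stands between O1 and N5. The reactant carries no formal charge.

As drawn, from left to right, this step is a loss of carbon dioxide from a 1,3,4-oxadiazol-2(3H)-one to a nitrile imine.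

Which bonds break? C6-O1 breaks, and N5-C8 breaks. Two bonds break and none forms. Both belong to the ring, and each has one end on a carbon that bears a group. Cutting the ring at these two places gives two fragments: N5, N4 and C6 in one, O1 and C8 in the other.

What does the fragment with C8 become? It is `O=[C:8]=[O:1]`, carbon dioxide. C8 keeps its carbonyl oxygen, and C8-O1 rises to a double bond. The two oxygen atoms now stand on C8 alone, and this product has no other atoms.

What does the other fragment become? It is `C[N-:5][N+:4]#[C:6]c1ccco1`, the nitrile imine, an open chain of C6, N4 and N5. C6 and N4 are drawn with a triple bond between them, and N4 and N5 remain joined. N4 bears a formal positive charge and N5 a formal negative one, so the product as a whole is neutral.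

Do the groups move? The methyl group remains on N5 and the furan ring on C6, so the chain has one group at each end. Neither group takes part in a bond change, and no hydrogen shifts.

How far have the two breaking bonds come at the saddle point of this step, and where does that stand among its like?

At B3LYP-D3(BJ)/def2-SVP in the gas phase: electronic energies, counted from the minimum at the reactant end of the path; a bond's progress is the share made of its change in Wiberg bond order between the path's two ends. 51.6 kcal/mol up to the saddle point, +39.9 kcal/mol from end to end of the path. At the saddle point C6-O1 measures 2.51 Å (bond order 0.09) and N5-C8 measures 1.70 Å (bond order 0.58). On the mean the two breaking bonds have come 71% of their way at the saddle point; the 89 steps of its class computed alike show a median of 70%, eight of ten between 68% and 70%: this step lies at the upper edge of that span, within a point of its end. These steps split at their median reaction energy, +38.3 kcal/mol: the less uphill half has its saddle points at a median of 70%, the other half at 69%: within a point of each other: in this class the two halves do not part; this step is of the more uphill half. Three classes, computed alike and ordered by their median reaction energies, each with that median and, behind it, the median of how far the bonds have come at its saddle points: a 1,3-dipolar cycloaddition of a nitrile ylide to an imine, 31 steps: -57.1 kcal/mol, 26%; a [3,3]-sigmatropic rearrangement of an allylic imidate to an amide (the Overman type), 97 steps: -19.2 kcal/mol, 45%; this step's class, 89 steps: +38.3 kcal/mol, 70%. Of every 100 steps of this step's class 99 have the bond in C6-O1's place further along at the saddle point, 0 the one in N5-C8's place, and in 1 the two are level or no call can be made; in this step C6-O1 is the further along. A next step of this step's class has 2 points to allow for around the class's median: eight of ten or more of its steps keep within that.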